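`[H]/N=C(/C)N[C:3](=O)/[NH+:7]=[C-:2]/C`

Student: How high is the barrier when the acyl carbon C3 moves from N7 over to C2, and what does the transition state look like?

Let us begin with what a forecaster had in hand when asked this, and what was kept away. In view were the two drawn structures, the list of changing bonds, and the method and medium. Hidden was every number of the calculation. The reactant is `[H]/N=C(/C)N[C:3](=O)/[NH+:7]=[C-:2]/C` and the product is `[H]/N=C(/C)N[C:3](=O)/[C:2](C)=[N:7]/[H]`.

Read the drawings yourself. In the reactant the carbonyl carbon C3 is bonded to N7, which bears a hydrogen and a formal positive charge. N7 is joined to C2, which bears a methyl group and a formal negative charge. In the product the carbonyl carbon is attached to C2, no formal charges remain, and N7 keeps its hydrogen. The bond C3-C2 forms and the bond C3-N7 breaks. C3, N7 and C2 are the reacting atoms, so the transition state contains a ring of three atoms.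

From there the forecaster reasoned as follows. It pictured C2 as the nucleophile and C3 as the electrophile. The forecaster thought that the carbonyl oxygen should make C3 ready to accept the neighbouring carbanion. It reasoned that a reactant with separated charges going to a neutral product should release a great deal of energy. The forecaster argued that C2 already sits only two bonds away from C3, so the reorganization would amount to a swing of C3 toward C2 at small cost. The forecaster concluded that the driving force should place the transition state early. An early transition state would, in the forecaster's view, have the new bond still long and the old bond stretched only slightly from its starting length. The barrier was expected to be low.

Now to the calculated path, geometry before energy. The path has a single stage. The old bond starts from a C3-N7 distance of 1.43 Å at the reactant end of the path. The saddle point shows lengths of 1.71 Å for C3-C2 and 1.52 Å for C3-N7 at the transition state. The new bond ends at a C3-C2 distance of 1.52 Å at the product end of the path. The saddle point is marked by a single imaginary frequency of 439i cm-1, and of the stretching of the two forming and breaking bonds in the imaginary mode, C3-C2 makes up 74%.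

How far has each bond changed there? A convention is needed for that: charges are IAO charges and bond orders are Wiberg bond orders in the IAO basis, at B3LYP-D3(BJ)/def2-SVP. The calculation gives a bond order of 0.56 for C3-C2 at the transition state and a bond order of 0.72 for C3-N7. Expressed as progress, C3-C2 stands at 60% of its change in bond order, while C3-N7 stands at 27% of its change in bond order. As for the sequence, along the path C3-N7 lags behind C3-C2. For the pair, the two forming and breaking bonds have made 43% of their change in bond order on average at the transition state. The charges tell how the formal carbanion fares: the calculation gives a charge of -0.12 e on C2 at the reactant end of the path and then a charge of 0.07 e on C2 at the transition state.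

Only now do we need energies, and again a convention: barriers are counted from the minimum at the reactant end of the path; unless something else is named they are given in electronic energy, in the gas phase, at ωB97M-V/def2-TZVP//B3LYP-D3(BJ)/def2-SVP. For your question about the height, the calculation gives a barrier of 31.4 kcal/mol in electronic energy above the minimum at the reactant end of the path at ωB97M-V/def2-TZVP//B3LYP-D3(BJ)/def2-SVP in the gas phase. For the whole step it gives a reaction energy of -33.8 kcal/mol in electronic energy between the minima at the two ends of the path at ωB97M-V/def2-TZVP//B3LYP-D3(BJ)/def2-SVP in the gas phase.

That leaves the comparison, item by item. On the height: the blind forecast of 12.0 kcal/mol for the barrier in electronic energy above the minimum at the reactant end of the path at ωB97M-V/def2-TZVP//B3LYP-D3(BJ)/def2-SVP in the gas phase came out 19.4 kcal/mol too low. On the place of the saddle point along the path: the blind forecast that the transition state would be early does not hold: the transition state is central. On the forming bond: the blind forecast of 2.00 Å for C3-C2 at the transition state came out 0.29 Å too long. On the breaking bond: the forecast of 1.55 Å for C3-N7 came out 0.03 Å too long, which counts as a hit.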